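`C/[N+:1]([O-:5])=[CH:7]/C1CC1.N#CC[CH:6]=[CH2:9]`

Let us draw the ring of atoms in which the bonds change: N1, O5, C9, C6 and C7, five reacting atoms that close on one another at the saddle point, in the endo arrangement. The pieces come from two molecules. One is `C/[N+:1]([O-:5])=[CH:7]/C1CC1`, where N1 carries a methyl group and a formal positive charge, O5 carries the negative charge, and C7 bears the cyclopropyl ring. The other is `N#CC[CH:6]=[CH2:9]`, an alkene whose inner carbon C6 holds the cyanomethyl group and whose end C9 is a plain methylene.

Now we follow the arrows. C7-C6 forms and O5-C9 forms. C7-N1 drops to a single bond, and C6-C9 drops to a single bond. What we end with is `C[N:1]1[O:5][CH2:9][C@H:6](CC#N)[C@H:7]1C1CC1`, a saturated five-membered ring with the cyanomethyl group and the cyclopropyl group on neighbouring carbons.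

What does it cost to bring the two molecules to this saddle point? And how far does the answer depend on the level we ask? A word on bookkeeping before any number goes on the board: energies are given in electronic energy at B3LYP-D3(BJ)/def2-SVP in the gas phase, unless something else is named, and a barrier is counted from the separated molecules. At the level that found the geometries, we write down a barrier of 8.0 kcal/mol in electronic energy above the separated molecules at B3LYP-D3(BJ)/def2-SVP in the gas phase, and for the whole step a -29.7 kcal/mol reaction energy in electronic energy between the separate, relaxed molecules of the two sides at B3LYP-D3(BJ)/def2-SVP in the gas phase.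

Then we keep those structures and ask each other level in turn. We start with the nearest name on the board: set against B3LYP-D3(BJ)/def2-SVP, B3LYP/def2-SVP//B3LYP-D3(BJ)/def2-SVP raises the barrier, counted from the separated molecules, by 9.7 kcal/mol, both in electronic energy in the gas phase. That leaves us with a barrier of 17.7 kcal/mol in electronic energy above the separated molecules at B3LYP/def2-SVP//B3LYP-D3(BJ)/def2-SVP in the gas phase. For the step as a whole this level has a -20.7 kcal/mol reaction energy in electronic energy between the separate, relaxed molecules of the two sides at B3LYP/def2-SVP//B3LYP-D3(BJ)/def2-SVP in the gas phase.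

Next on the board, set against B3LYP-D3(BJ)/def2-SVP, ωB97X-D/def2-SVP//B3LYP-D3(BJ)/def2-SVP raises the barrier, counted from the separated molecules, by 1.5 kcal/mol, both in electronic energy in the gas phase. Here we note a barrier of 9.5 kcal/mol in electronic energy above the separated molecules at ωB97X-D/def2-SVP//B3LYP-D3(BJ)/def2-SVP in the gas phase, alongside a -37.1 kcal/mol reaction energy in electronic energy between the separate, relaxed molecules of the two sides at ωB97X-D/def2-SVP//B3LYP-D3(BJ)/def2-SVP in the gas phase.

The remaining level also changes the basis set, and set against B3LYP-D3(BJ)/def2-SVP, M06-2X/def2-TZVP//B3LYP-D3(BJ)/def2-SVP raises the barrier, counted from the separated molecules, by 6.2 kcal/mol, both in electronic energy in the gas phase. Its entries are a barrier of 14.2 kcal/mol in electronic energy above the separated molecules at M06-2X/def2-TZVP//B3LYP-D3(BJ)/def2-SVP in the gas phase and a -31.2 kcal/mol reaction energy in electronic energy between the separate, relaxed molecules of the two sides at M06-2X/def2-TZVP//B3LYP-D3(BJ)/def2-SVP in the gas phase.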